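Which bonds change at which atoms in `N#C[C:5]1=[C:2](C#N)[C@@:9]2(c3ccoc3)[CH:11]=[CH:3][C@@H:4]1[CH2:10][CH2:1]2>>N#C[c:5]1[c:2](C#N)[c:9](-c2ccoc2)[cH:11][cH:3][cH:4]1.[CH2:10]=[CH2:1]`, and how high is the barrier of this step? The step drawn here, read from left to right, is a retro-Diels-Alder loss of an alkene from a bicyclooctadiene to an arene.

Two bonds have to break, C9-C1 and C4-C10, and every other change is one of bond order between atoms already joined. The reactant `N#C[C:5]1=[C:2](C#N)[C@@:9]2(c3ccoc3)[CH:11]=[CH:3][C@@H:4]1[CH2:10][CH2:1]2` is neutral and has a bicyclic skeleton of eight carbons, with C9 and C4 as its bridgeheads and three bridges of two carbons each between them. One bridge runs from C9 through C2 and C5 to C4; C2 and C5 share a double bond, and each of them carries a cyano group. Another runs from C9 through C11 and C3 to C4; C11 and C3 also share a double bond, and each of them carries one hydrogen. The remaining bridge runs from C9 through C1 and C10 to C4 and consists of two methylene groups joined by a single bond.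

The bridgehead C9 has four carbon neighbours: C2, C11, C1 and a carbon of a furan ring, attached through a ring position that is not adjacent to the oxygen. The bridgehead C4 has C5, C3 and C10 as neighbours and carries one hydrogen.

C1 and C10 end up as ethene, `[CH2:10]=[CH2:1]`, and C10-C1 rises to a double bond. The six atoms C9, C2, C5, C4, C3 and C11 form the new arene ring of `N#C[c:5]1[cH:4][cH:3][cH:11][c:9](-c2ccoc2)[c:2]1C#N`: C9-C2, C9-C11, C5-C4 and C4-C3 gain double-bond character, and C2-C5 and C3-C11, double bonds in the reactant, are now ring bonds of the arene. On this ring, C9 bears the furan ring, C2 and C5 bear adjacent cyano groups, and C4, C3 and C11 each bear one hydrogen.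

B3LYP-D3(BJ)/def2-SVP for energies, geometries and harmonic frequencies alike, an ideal gas at 298.15 K and 1 atm; in this class one molecule passes through the saddle point, and barriers count from the reactant at its lowest located minimum. A Gibbs free energy of activation adds to the electronic barrier the changes in zero-point energy, thermal enthalpy and, times minus the temperature, entropy. This reaction's barrier: 27.6 kcal/mol in electronic energy, 24.7 kcal/mol in free energy; the correction is -2.9 kcal/mol. One molecule keeps its translation and nearly all its rotation: the entropy term alone comes to -0.6 kcal/mol. 113 reactions of the class are counted: their median correction is -3.0 kcal/mol, and four of five run from -3.4 kcal/mol to -2.7 kcal/mol; here it lies inside that range. What to try on a further reaction of the class: take off 3.0 kcal/mol, allow a margin of 0.4 kcal/mol; at least four cases in five stayed inside that. What the median correction gives here, 24.6 kcal/mol, misses the computed 24.7 kcal/mol by 0.1 kcal/mol: inside the margin.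

How often such an estimate holds was counted on some computed cases of the class; for further cases it may hold less often.

With the geometries unchanged, a better level, ωB97M-V/def2-TZVP, gives this step an electronic barrier of 34.8 kcal/mol.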